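On seeing `O=[C:1]1[CH2:5][C:9](Oc2ccccc2)=[CH:7][CH2:8][O:4]1>>O=[C:1]=[O:4].c1ccc(O[C:9](=[CH2:5])[CH:7]=[CH2:8])cc1`, the forecaster thought of a six-membered ring that would open and release carbon dioxide.

As drawn, from left to right, this step is a retro-hetero-Diels-Alder loss of carbon dioxide from a 3,6-dihydro-2-pyranone to a diene.

The ring runs through C1, C5, C9, C7, C8 and O4, and C1 also bears a doubly bonded oxygen. Two bonds break, C5-C1 and C8-O4. C1 leaves with both of its oxygens, and O4-C1 rises to a double bond. The ring double bond between C9 and C7 drops to a single bond, while C5-C9 rises to a double bond and C7-C8 does the same. On the product side, the four carbons C5, C9, C7 and C8 form an open chain with a double bond at each end. The phenoxy group stays on C9, an inner carbon of that chain.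

The forecaster reasoned that the two breaking bonds were of different kinds. The forecaster expected C8-O4 to loosen heterolytically, putting negative charge on O4 and positive charge on C8. It reasoned that this positive charge would be allylic through C7 to C9, where the phenoxy oxygen could donate its lone pair. C5-C1 was expected to lag as an ordinary carbon-carbon bond to a carbonyl carbon. The forecaster pictured C1 only beginning to straighten toward carbon dioxide. The forecaster concluded that C8-O4 should be stretched much further than C5-C1 at the saddle point, and it guessed a length for each. The forecaster argued that the phenoxy group on C9 should reduce the cost of this polarized bond-breaking, and it judged the barrier with that in mind. With one bond advanced, the other only stretched and carbon dioxide not yet linear, the transition state should sit midway between reactant and products.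

The calculation locates a saddle point with a single imaginary frequency of 370i cm-1. The next question for the structures is how far the two breaking bonds have stretched there. For the carbon-carbon bond, the optimised structures give a C5-C1 distance of 1.52 Å at the reactant end of the path and a C5-C1 distance of 1.68 Å at the transition state. The forecast of 1.85 Å for C5-C1 was 0.17 Å too long. The carbon-oxygen bond starts from a C8-O4 distance of 1.43 Å at the reactant end of the path and reaches a C8-O4 distance of 2.21 Å at the transition state. The forecast of 2.15 Å for C8-O4 was 0.06 Å too short, which counts as a hit.

Lengths are one measure, and bond orders are another. Here charges are IAO charges and bond orders are Wiberg bond orders in the IAO basis, at B3LYP-D3(BJ)/def2-SVP. How far have the bonds come at the saddle point? The computed structure has a bond order of 0.73 for C5-C1 at the transition state and a bond order of 0.27 for C8-O4. Around the rest of the ring stand a bond order of 1.16 for C5-C9, a bond order of 1.55 for C7-C8 and a bond order of 1.32 for C9-C7. The departing unit shows a bond order of 1.48 for O4-C1. On the scale of each bond's own change, C5-C1 stands at 24% of its change in bond order, and C8-O4 stands at 71% of its change in bond order. Over the pair, the two breaking bonds have made 48% of their change in bond order on average. The blind forecast that the transition state would be central holds: the saddle point is central.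

The energies come next, and unless something else is named, an energy here is a free energy (harmonic, 1 M) at ωB97M-V/def2-TZVP on geometries from B3LYP-D3(BJ)/def2-SVP in the gas phase, and a barrier is counted from the minimum at the reactant end of the path. Across the whole step, the calculation has a reaction energy of -7.5 kcal/mol in free energy (harmonic, 1 M) between the minima at the two ends of the path at ωB97M-V/def2-TZVP//B3LYP-D3(BJ)/def2-SVP in the gas phase. For the climb itself, keeping the structures of the saddle point and of the minima on both sides as B3LYP-D3(BJ)/def2-SVP gave them, the barrier in free energy (harmonic, 1 M) above the minimum at the reactant end of the path in the gas phase is 30.3 kcal/mol at B3LYP-D3(BJ)/def2-SVP, 30.5 kcal/mol at B3LYP/6-31G(d), 38.6 kcal/mol at M06-2X/6-31G(d), 34.8 kcal/mol at ωB97X-D/def2-TZVP and 35.3 kcal/mol at ωB97M-V/def2-TZVP. The blind forecast of 30.0 kcal/mol for the barrier in free energy (harmonic, 1 M) above the minimum at the reactant end of the path at ωB97M-V/def2-TZVP//B3LYP-D3(BJ)/def2-SVP in the gas phase was 5.3 kcal/mol too low.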